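`COC(=O)[C@:6]12C[C@H](C(F)(F)C(F)(F)F)[C@H:1]([CH:7]=[CH:9]1)[O:4][C:2]2=O`

Start with what the drawing fixes, and ask what sits where. C6 is a bridgehead carbon that carries the methyl ester group; it is bonded to C2, the lactone carbonyl carbon, and to C9 of the ring alkene. C1 is the other bridgehead, bonded to O4 and to C7, and its saturated ring neighbour carries the pentafluoroethyl group. The step as drawn is `COC(=O)[C@:6]12C[C@H](C(F)(F)C(F)(F)F)[C@H:1]([CH:7]=[CH:9]1)[O:4][C:2]2=O>>COC(=O)[C:6]1=[CH:9][CH:7]=[CH:1][C@@H](C(F)(F)C(F)(F)F)C1.O=[C:2]=[O:4]`. The step drawn here, read from left to right, is a retro-Diels-Alder loss of carbon dioxide from the bicyclic adduct of a 2-pyrone and an alkene.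

What must change? C6-C2 and C1-O4 break, and C2 leaves with O4 and its carbonyl oxygen as carbon dioxide. In the drawing, O4-C2 rises to a double bond, C6-C9 and C7-C1 rise to double bonds, and C9-C7 drops to a single bond. The carbocycle of the product has six ring atoms.

What could be said of the cost from the structures alone? The forecaster reasoned that the ester group on C6 should help the transition state. It reasoned that C6-C2 should break ahead of C1-O4 and that electron density developing at C6 should spread into the ester carbonyl. The forecaster judged that the pentafluoroethyl group should neither help nor hurt much. The forecaster expected a barrier below those of ordinary retro-cycloadditions of carbocycles. The forecaster argued that a conjugated ester-diene and a very stable triatomic product should outweigh the loss of two sigma bonds, and that the step should run downhill.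

Those are claims to test, and a test needs a convention. Energies are given in electronic energy at ωB97M-V/def2-TZVP//B3LYP-D3(BJ)/def2-SVP in the gas phase, unless something else is named, and a barrier is counted from the reactant at its lowest located minimum.

How high is the saddle point, then? The calculation arrives at a 36.5 kcal/mol barrier in electronic energy above the reactant at its lowest located minimum at ωB97M-V/def2-TZVP//B3LYP-D3(BJ)/def2-SVP in the gas phase. The blind forecast of 30.0 kcal/mol for the barrier in electronic energy above the reactant at its lowest located minimum at ωB97M-V/def2-TZVP//B3LYP-D3(BJ)/def2-SVP in the gas phase lies 6.5 kcal/mol under the calculated value.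

A sceptic asks next how much of that figure belongs to the method. What happens on the same geometries at other levels? With the saddle point and the minima on both sides kept as optimised at B3LYP-D3(BJ)/def2-SVP, the barrier in electronic energy above the reactant at its lowest located minimum in the gas phase comes to 29.7 kcal/mol at B3LYP-D3(BJ)/def2-SVP, 27.3 kcal/mol at B3LYP-D3(BJ)/def2-TZVP, 38.6 kcal/mol at M06-2X/6-31G(d), 34.7 kcal/mol at ωB97X-D/def2-TZVP and 36.5 kcal/mol at ωB97M-V/def2-TZVP. How far does each departure from the level of the geometries carry the barrier? First, in electronic energy in the gas phase, the change from B3LYP-D3(BJ)/def2-SVP to B3LYP-D3(BJ)/def2-TZVP//B3LYP-D3(BJ)/def2-SVP lowers the barrier, counted from the reactant at its lowest located minimum, by 2.4 kcal/mol. Next, in electronic energy in the gas phase, the change from B3LYP-D3(BJ)/def2-SVP to ωB97X-D/def2-TZVP//B3LYP-D3(BJ)/def2-SVP raises the barrier, counted from the reactant at its lowest located minimum, by 5.0 kcal/mol. Then, in electronic energy in the gas phase, the change from B3LYP-D3(BJ)/def2-SVP to M06-2X/6-31G(d)//B3LYP-D3(BJ)/def2-SVP raises the barrier, counted from the reactant at its lowest located minimum, by 8.9 kcal/mol.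

Does a surrounding medium move the barrier? Going from the gas phase to a conductor-like polarizable continuum model of acetonitrile at B3LYP-D3(BJ)/def2-SVP, in electronic energy, lowers the barrier, counted from the reactant at its lowest located minimum, by 1.2 kcal/mol. A second model of that solvent comes next: going from the gas phase to the SMD (solvation model based on density) continuum model of acetonitrile at B3LYP-D3(BJ)/def2-SVP, in electronic energy, moves the barrier, counted from the reactant at its lowest located minimum, by 0.9 kcal/mol, which counts as about the same. For the other solvent, going from the gas phase to a conductor-like polarizable continuum model of toluene at B3LYP-D3(BJ)/def2-SVP, in electronic energy, moves the barrier, counted from the reactant at its lowest located minimum, by 0.6 kcal/mol, which counts as about the same. Going from the gas phase to the SMD (solvation model based on density) continuum model of toluene at B3LYP-D3(BJ)/def2-SVP, in electronic energy, moves the barrier, counted from the reactant at its lowest located minimum, by 0.4 kcal/mol, which counts as about the same.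

One question remains: where does the step lead? The level of the geometries gives a reaction energy of -14.7 kcal/mol in electronic energy between the minima at the two ends of the path at B3LYP-D3(BJ)/def2-SVP in the gas phase. The path itself ends at a reaction energy of -10.1 kcal/mol in electronic energy between the minima at the two ends of the path at ωB97M-V/def2-TZVP//B3LYP-D3(BJ)/def2-SVP in the gas phase. Full separation gives a reaction energy of -6.9 kcal/mol in electronic energy between the separate, relaxed molecules of the two sides at ωB97M-V/def2-TZVP//B3LYP-D3(BJ)/def2-SVP in the gas phase. The blind forecast of -12.0 kcal/mol for the reaction energy in electronic energy between the separate, relaxed molecules of the two sides at ωB97M-V/def2-TZVP//B3LYP-D3(BJ)/def2-SVP in the gas phase lies 5.1 kcal/mol under the calculated value.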